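Which bonds have to be made and broken in `COc1cccc([C:2](=O)[O:4]/[C:5](C)=[N:3]/C)c1>>COc1cccc([C:2](=O)[N:3](C)[C:5](C)=[O:4])c1`? Read the labels and you have them: N3-C2 forms and O4-C2 breaks. As drawn, from left to right, this step is a Mumm rearrangement. What are you looking at on the left? The molecule `C/[N:3]=[C:5](\C)[O:4][C:2](=O)c1cccc(OC)c1` has a benzene ring with a methoxy group and, meta to that group, the carbonyl carbon C2. You will find three neighbours on C2: its carbonyl oxygen, a ring carbon and O4. Next along the chain comes C5, joined to O4 by a single bond. C5 carries a methyl group and a double bond to N3. Count the neighbours of N3 in this molecule: there are two, C5 and the carbon of a methyl group. How far apart are the two atoms that must join? Along the chain C2, O4, C5, N3, you count three bonds between them. Now look to the right. In `COc1cccc([C:2](=O)[N:3](C)[C:5](C)=[O:4])c1`, N3 has three neighbours: C2, C5 and its methyl carbon. C5 now belongs to an acetyl group, with O4 as its carbonyl oxygen. In the drawing, C5-O4 rises to a double bond and C5-N3 drops to a single bond. What kind of molecule is that? It is an imide, with the carbonyl carbons C2 and C5 both bonded to N3. Each side of the arrow is one molecule, and neither structure carries a formal charge. All barriers rest on electronic energies from B3LYP-D3(BJ)/def2-SVP; nothing was optimised in a solvent model: the gas-phase geometries are kept, and the energy in such a model is computed on them as they are; every barrier is taken from the reactant at its lowest located minimum. From a conductor-like polarizable continuum model of acetonitrile to the SMD (solvation model based on density) continuum model of acetonitrile this step's barrier goes from 19.7 kcal/mol to 19.2 kcal/mol: a change of -0.5 kcal/mol. Taking the 155 counted steps of the class together, eight of ten shifts lie from -0.8 kcal/mol to -0.3 kcal/mol, around a median of -0.5 kcal/mol; this step, itself counted, lies within that span. Where a further step of this class comes in, the barrier in the conductor-like model of acetonitrile less 0.5 kcal/mol serves as the estimate of the one in the SMD model of acetonitrile, in most cases within 0.3 kcal/mol (so far does the span reach from its median); the margin takes up the spread of the shift: how near a continuum model comes to a real solvent is another matter; more than half of the median shift is margin here (0.3 kcal/mol of 0.5 kcal/mol): the direction carries to a further step, the size much less so. Put to this step, the rule gives 19.7 kcal/mol less 0.5 kcal/mol, or 19.2 kcal/mol: to the tenth the barrier computed in the SMD model of acetonitrile; without the 0.5 kcal/mol of the rule the gap is 0.5 kcal/mol.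

How often such an estimate holds was counted on some computed cases of the class; for further cases it may hold less often.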